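The question is which bonds change in `[CH2:1]=[S+:6][O-:8].O=C(c1ccco1)[CH:9]=[CH2:3]>>O=C(c1ccco1)[C@@H:9]1[CH2:1][S:6][O:8][CH2:3]1`, and how high the barrier of this step is.

The bonds to be made are C1-C9 and O8-C3. The bonds given up are the double bonds C1-S6 and C9-C3, each of which drops to a single bond. S6-O8 is drawn as a single bond on both sides of the arrow. As drawn, from left to right, this step is a 1,3-dipolar cycloaddition of a sulfine (a thiocarbonyl oxide) to an alkene.

The sulfine `[CH2:1]=[S+:6][O-:8]` is a chain of three heavy atoms: C1, a methylene end with two hydrogens, is doubly bonded to S6, and S6 is singly bonded to O8. As drawn, S6 bears a formal positive charge and O8 a formal negative charge. The alkene `[CH2:3]=[CH:9]C(=O)c1ccco1` is a vinyl ketone. Its double bond runs between C9, which bears one hydrogen and the carbonyl group, and C3, a methylene end with two hydrogens. The carbonyl carbon is joined on its other side to a furan ring, a five-membered ring of four carbons and one oxygen, at the carbon next to that ring oxygen. The carbonyl group and the furan ring are drawn alike in reactant and product. C1 of the sulfine bonds to C9, and O8 bonds to the methylene end C3. At the transition state the reacting atoms form a ring of five atoms, and the shape is exo, with the carbonyl group s-cis to the C9-C3 double bond.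

The product `O=C(c1ccco1)[C@H:9]1[CH2:3][O:8][S:6][CH2:1]1` has a new saturated five-membered ring, running C9, C1, S6, O8, C3, with sulfur and oxygen as neighbours. The formal charges on S6 and O8 are gone. C9 now bears the carbonyl group as a stereocentre, drawn in one configuration.

Electronic energies in the gas phase, barriers from the separated molecules; both levels on geometries from B3LYP-D3(BJ)/def2-SVP. Between B3LYP-D3(BJ)/def2-SVP and B3LYP-D3(BJ)/def2-TZVP this step's barrier moves by +7.9 kcal/mol: from 6.3 kcal/mol to 14.2 kcal/mol. That move has a median of +9.3 kcal/mol in its class (423 steps computed alike) and runs from +7.8 kcal/mol to +11.0 kcal/mol in eight of ten: this step lies inside that span. A next step of this class computed alike: its barrier at B3LYP-D3(BJ)/def2-SVP plus the class's median, give or take 1.7 kcal/mol, is what to expect at B3LYP-D3(BJ)/def2-TZVP: it held in eight of ten or more of these steps. For this step the sum is 15.6 kcal/mol and the barrier at B3LYP-D3(BJ)/def2-TZVP 14.2 kcal/mol: 1.4 kcal/mol apart, within the allowance.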